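Which groups sit on the reacting atoms in `O=C(C(F)(F)F)[C:10]([CH:7]=[C:2]=[O:4])=[O:9].C[C:6](C(F)(F)F)=[O:1]>>C[C@@:6]1(C(F)(F)F)[O:9][C:10](C(=O)C(F)(F)F)=[CH:7][C:2](=[O:4])[O:1]1`? In `O=C(C(F)(F)F)[C:10]([CH:7]=[C:2]=[O:4])=[O:9]`, C2 is the central carbon of a ketene unit, with a double bond to O4 on one side and a double bond to C7 on the other. C7 carries one hydrogen and a single bond to C10. C10 is a ketone carbon whose oxygen is O9, and its remaining neighbour is the carbonyl carbon of a trifluoroacetyl group. In `C[C:6](C(F)(F)F)=[O:1]`, C6 is a ketone carbon whose oxygen is O1, and it carries a methyl group and a trifluoromethyl group.

What do the two molecules become? The product is `C[C@@:6]1(C(F)(F)F)[O:9][C:10](C(=O)C(F)(F)F)=[CH:7][C:2](=[O:4])[O:1]1`. It holds a six-membered ring with two oxygens in it. Read round, that ring runs from C6 through O9, C10, C7 and C2 to O1 and back to C6. Two bonds form, and each of them joins an oxygen to a carbon. O9, the oxygen of the chain's ketone, ends up on C6, the carbon of the other ketone. O1, the oxygen of that other ketone, ends up on the ketene carbon C2.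

What becomes of the double bonds as drawn? C6 gives up its double bond to O1 and ends with four single bonds: to the methyl group, the trifluoromethyl group, O1 and O9. It is a stereocentre in the product. C10 gives up its double bond to O9 and takes a double bond to C7, and the carbon-carbon double bond of the ketene now stands one place along the chain. C2 keeps O4 as a carbonyl oxygen as drawn and has O1 as a new neighbour. The trifluoroacetyl group stays on C10, drawn the same on both sides.

How high is the saddle point between the complex of the two partners and this ring?

Energies are electronic, at B3LYP-D3(BJ)/def2-SVP; the barrier is counted from the complex of the two partners; each number in a solvent rests on single points at the gas-phase geometries and is set against the gas phase; 0.5 kcal/mol or less counts as about the same. The calculation finds a barrier of 7.8 kcal/mol in the gas phase for this step.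

In the conductor-like model acetonitrile raises the barrier by 0.1 kcal/mol and toluene raises it by 0.1 kcal/mol: both count as about the same as in the gas phase. In SMD acetonitrile lowers the barrier by 0.1 kcal/mol and toluene raises it by 0.2 kcal/mol: both count as about the same as in the gas phase. The conductor-like model and SMD lie within 0.5 kcal/mol of each other in the barrier, for each solvent.

By charge is meant the IAO charge. The labelled atoms are O1, C2, O4, C6, C7, O9 and C10, the atoms of the ring as drawn plus the carbonyl oxygen on C2: O9-C6 and C2-O1 form, C10-C7 rises to a double bond, and O9-C10, C7-C2 and C6-O1 each drop to a single bond. At the transition state the labelled atoms bear about as much charge, signs aside, as at the reactant end of the path. Take 100 steps computed alike whose labelled atoms bear about as much charge, signs aside, at the transition state: acetonitrile in the conductor-like model lowers the barrier in 47 of them, leaves it about the same in 35 and raises it in 18; this step is among the 35 with about the same barrier; in SMD acetonitrile leaves this step's barrier about the same.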